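Exam question: in the step `FC(F)[C:1]#[CH:7].C[B:9](Cl)[Cl:3]>>C[B:9](Cl)/[C:1](C(F)F)=[CH:7]\[Cl:3]`, which bonds change, how far have they come at the transition state, and how high is the barrier?

C1 is the inner alkyne carbon and carries the difluoromethyl group, while C7 is the terminal alkyne carbon and carries a hydrogen. B9 carries a methyl group and two chlorine atoms, and Cl3 is one of these two chlorines. As drawn, from left to right, this step is a haloboration of an alkyne, boron and the halogen adding to one side over four centres. Partner A is `[CH:7]#[C:1]C(F)F`, which bears C1 and C7, and partner B is `C[B:9](Cl)[Cl:3]`, which bears Cl3 and B9.

Two bonds form, C1-B9 and C7-Cl3, and B9-Cl3 breaks. The triple bond C1-C7 becomes a double bond in the product, and the methyl group and the other chlorine stay on B9.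

How long are the three reacting bonds at the saddle point? The optimised structure has 1.75 Å for C1-B9 and 2.46 Å for C7-Cl3 and 1.95 Å for B9-Cl3 at the transition state. The bond that breaks starts from B9-Cl3 measuring 1.77 Å at the reactant end of the path, and the two new bonds end at C1-B9 measuring 1.57 Å at the product end of the path and C7-Cl3 measuring 1.74 Å.

How far has each bond come? Here the bond orders are of Wiberg's kind, in the IAO basis and the charges are IAO charges, at B3LYP-D3(BJ)/def2-SVP. C1-B9 stands at 58% of its change in bond order at the transition state, and C7-Cl3 stands at 21% of its change in bond order. For the bond that breaks, B9-Cl3 stands at 34% of its change in bond order. At the transition state, C7-Cl3 is less advanced than C1-B9, and C1-B9 is further along than B9-Cl3 at the transition state. Along the path C7-Cl3 and B9-Cl3 change together, and the path has a single stage. The three forming and breaking bonds have made 38% of their change in bond order on average at the transition state, and this is an early transition state.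

Which partner gives electrons? Partner A has given up 0.25 e of charge at the transition state, and partner B has taken up 0.25 e of charge at the transition state. Of the two orbital gaps between the partners, the gap from the HOMO of partner B to the LUMO of partner A at B3LYP-D3(BJ)/def2-SVP, 8.3 eV, is larger than the gap from the HOMO of partner A to the LUMO of partner B at B3LYP-D3(BJ)/def2-SVP, 7.3 eV.

How high is the barrier? In what comes now, energies are given in electronic energy at PBE0-D3(BJ)/def2-TZVP//B3LYP-D3(BJ)/def2-SVP in the gas phase and a barrier is counted from the complex of the two partners, unless something else is named. The calculation gives a barrier that comes to 19.3 kcal/mol above the complex of the two partners, in electronic energy at PBE0-D3(BJ)/def2-TZVP//B3LYP-D3(BJ)/def2-SVP in the gas phase.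

What does it cost to bend each partner into shape? Here the electronic distortion energy of partner A at B3LYP-D3(BJ)/def2-SVP in the gas phase, 12.8 kcal/mol, is smaller than that of partner B, 24.2 kcal/mol. The 12.8 kcal/mol of electronic energy to distort partner A, the 24.2 kcal/mol of electronic energy to distort partner B and the electronic interaction energy of -22.1 kcal/mol between them add up to the barrier of 14.9 kcal/mol in electronic energy above the separated molecules at B3LYP-D3(BJ)/def2-SVP in the gas phase.

Where does the step end? The path closes with a reaction energy of -20.4 kcal/mol between the minima at the two ends of the path, in electronic energy at PBE0-D3(BJ)/def2-TZVP//B3LYP-D3(BJ)/def2-SVP in the gas phase.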